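Let us begin at the reactant end of the path, with the two partners side by side on the board and every bond still as drawn. On the left we have `C/[CH:1]=[S+:3]/[O-:5]`. C1 carries a methyl group and one hydrogen and is double-bonded to S3; S3 bears a formal positive charge and is joined to O5, which bears a formal negative charge. On the right we have `CO[CH:2]=[CH2:6]`. C2 carries the methoxy group and is double-bonded to C6, a methylene end.

Now we draw the product, `CO[C@@H:2]1[C@H:1](C)[S:3][O:5][CH2:6]1`, and compare. Its ring has five members: C1, S3, O5, C6 and C2. C2 keeps its methoxy group and C1 keeps its methyl group, and the formal charges on S3 and O5 are gone from the drawing. Two bonds form, C1-C2 and O5-C6. C1-S3 drops to a single bond, and C2-C6 drops to a single bond. S3-O5 is drawn single on both sides.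

That leaves us with three questions. Where on the path does the transition state lie? How high is the barrier? And do C1-C2 and O5-C6 change together or one after the other?

We need our conventions on the board next. Energies are given in electronic energy at B3LYP-D3(BJ)/def2-SVP in the gas phase, unless something else is named, and a barrier is counted from the complex of the two partners. The bond orders are of Wiberg's kind, in the IAO basis and the charges are IAO charges.

We step onto the path and look at the two gaps between the partners, C1 to C2 and O5 to C6. 1% into the stretch of the path in which the bonds change, the electronic energy at B3LYP-D3(BJ)/def2-SVP in the gas phase stands at 7.6 kcal/mol above the complex of the two partners; C1-C2 is 2.64 Å long (bond order 0.06), O5-C6 is 2.59 Å long (0.05).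

Next we move on to the saddle point, where the reacting atoms form a ring of five atoms and the shape is endo. The transition state lies at 47% of the stretch of the path in which the bonds change, and judged by how far the bond changes have come, the transition state is early. The calculation assigns this saddle point a barrier in electronic energy above the complex of the two partners at B3LYP-D3(BJ)/def2-SVP in the gas phase that comes to 20.0 kcal/mol. Right beside it we write a barrier in electronic energy above the complex of the two partners at ωB97M-V/def2-TZVP//B3LYP-D3(BJ)/def2-SVP in the gas phase that comes to 29.0 kcal/mol.

Our third question is still open, so we turn to the two new bonds one at a time. C1-C2 is half changed at 52% of the stretch of the path in which the bonds change, and O5-C6 is half changed at 57% of that stretch. For the path as a whole, the path runs in one stage.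

Finally we go on toward the product end and look again at the two new bonds of the ring. 96% into the stretch of the path in which the bonds change, the electronic energy at B3LYP-D3(BJ)/def2-SVP in the gas phase stands at 16.6 kcal/mol below the complex of the two partners; C1-C2 is 1.65 Å long (bond order 0.92), O5-C6 is 1.63 Å long (0.88).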